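The forecaster had only the drawn structures, the list of bonds that change, and the method that was to be used. No energy, no length and no bond order from the calculation was in view. What the drawings show is this. The starting ketone is `C#[C:1][CH2:7][CH:9](C)[C:3](C)=O`. It falls apart into propene, `C[CH:9]=[CH2:7]`, and an alkynyl ketone, `C#[C:1][C:3](C)=O`. The alkyne carbon C1 is attached to the methylene carbon C7, C7 to the methyl-bearing carbon C9, and C9 to the carbonyl carbon C3. For the products to appear, C7-C1 breaks, C9-C3 breaks, and C3-C1 forms. The C9-C7 bond rises to a double bond. The four reacting atoms C1, C7, C9 and C3 make up a ring of four atoms at the transition state, and no hydrogen moves.

From that picture the forecaster reasoned that a carbon group moving across a ring this small, with no hydrogen shuttle to help, should meet an electronically unfavourable crossing. It reasoned that two carbon-carbon single bonds would be given up for one new single bond and one pi bond, so that the top of the path should stand high over the reactant. Some relief was expected as well. The forecaster thought that the alkynyl group could bridge its two partners by leaning on its own triple bond, and that the carbonyl oxygen would help C3 to take up the incoming carbon. The forecaster argued that the methyl groups on C9 and on C3 would steady the growing alkene and the growing ketone. Weighing these points, the forecaster concluded that the barrier would be high but softened. On geometry, the forecaster pictured both the forming C3-C1 bond and the breaking C9-C3 bond as strongly stretched at the top. It reasoned that C3-C1 should be the longer of the two because C1 would still be tied to C7. The bond changes were expected to stand near the midpoint, so a central transition state was guessed.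

Now to the optimised saddle point, starting with the new bond. There the calculation finds C3-C1 measuring 1.64 Å at the transition state, against C3-C1 measuring 1.46 Å at the product end of the path. For this contact, the blind forecast of 2.15 Å for C3-C1 at the transition state is 0.51 Å longer than the calculated value. The bond from the carbonyl carbon to C9 starts with C9-C3 measuring 1.54 Å at the reactant end of the path, and the saddle point has C9-C3 measuring 1.82 Å at the transition state. The forecast of 2.10 Å for C9-C3 is 0.28 Å longer than the calculated value. The guess that C3-C1 would be longer than C9-C3 at the transition state does not hold: it is the shorter of the two. The third bond of the ring starts with C7-C1 measuring 1.46 Å at the reactant end of the path and shows C7-C1 measuring 1.92 Å at the transition state.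

How far has each bond come? A word on the bookkeeping: bond orders are Wiberg bond orders in the IAO basis and charges are IAO charges, at B3LYP-D3(BJ)/def2-SVP. By that count C3-C1 has made 70% of its change in bond order at the transition state, and C9-C3 has made 40% of its change in bond order. For the bond to the alkyne carbon, C7-C1 has made 59% of its change in bond order. The future alkene bond shows a C9-C7 bond order of 1.20. Over the set, on average the three forming and breaking bonds stand at 56% of their change in bond order, and the path runs in one stage. On where the saddle point sits along the path, the blind forecast that the transition state would be central holds: the transition state is central.

That leaves the energies, and for them the level is ωB97M-V/def2-TZVP//B3LYP-D3(BJ)/def2-SVP in the gas phase and the energies are given in electronic energy, unless something else is named; a barrier is counted from the minimum at the reactant end of the path. The fragmentation comes with a reaction energy in electronic energy between the minima at the two ends of the path at ωB97M-V/def2-TZVP//B3LYP-D3(BJ)/def2-SVP in the gas phase that comes to 26.7 kcal/mol. The climb to the four-atom ring is a barrier in electronic energy above the minimum at the reactant end of the path at ωB97M-V/def2-TZVP//B3LYP-D3(BJ)/def2-SVP in the gas phase that comes to 92.0 kcal/mol. Set against this number, the blind forecast of 66.0 kcal/mol for the barrier in electronic energy above the minimum at the reactant end of the path at ωB97M-V/def2-TZVP//B3LYP-D3(BJ)/def2-SVP in the gas phase lies 26.0 kcal/mol under the calculated value.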